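`CS(=O)(=O)[N:9]=[N+:7]=[N-:3].FC(F)(F)[C:5]#[C:1]C(F)(F)F`

Two bonds have to be made here, N9-C5 and N3-C1, and the atoms of N7-N3 and of C5-C1 stay joined throughout. The reaction as drawn is `CS(=O)(=O)[N:9]=[N+:7]=[N-:3].FC(F)(F)[C:5]#[C:1]C(F)(F)F>>CS(=O)(=O)[n:9]1[n:7][n:3][c:1](C(F)(F)F)[c:5]1C(F)(F)F`. The left-hand partner holds a chain of three nitrogens, N9, N7 and N3, with N9 tied to the sulfur of a methanesulfonyl group. N7 carries the formal plus charge and N3 the formal minus charge. The right-hand partner is a four-carbon chain with a triple bond between C5 and C1 and a trifluoromethyl group on each of those two carbons. Each new bond joins a nitrogen at one end of the chain to a carbon of the triple bond. The product is a five-membered ring of three nitrogens and two carbons. Going round it from N9, the atoms run N9, N7, N3, C1, C5 and back to N9. N9 keeps its methanesulfonyl group, and C1 and C5 keep their trifluoromethyl groups. The step drawn here, read from left to right, is a 1,3-dipolar cycloaddition of an azide to an alkyne.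

Someone planning this reaction wants plain answers: what stands where along the way, how high the transition state is, and where on the path it sits. For everything below, energies are given in electronic energy at B3LYP-D3(BJ)/def2-SVP in the gas phase and a barrier is counted from the complex of the two partners, unless something else is named. Likewise, by bond order is meant the Wiberg bond order in the IAO basis, by charge the IAO charge.

What are the distances from N9 to C5 and from N3 to C1 on the way up? Once 27% of the stretch of the path in which the bonds change lies behind, the electronic energy at B3LYP-D3(BJ)/def2-SVP in the gas phase has come to 16.4 kcal/mol above the complex of the two partners; N9-C5 measures 2.23 Å (bond order 0.19), N3-C1 measures 2.30 Å (0.18). Where does the transition state lie? The transition state lies at 37% of the stretch of the path in which the bonds change. How high is it? The calculation has a barrier of 17.2 kcal/mol at B3LYP-D3(BJ)/def2-SVP in the gas phase, in electronic energy, above the complex of the two partners. Right beside it comes a barrier of 21.0 kcal/mol at ωB97M-V/def2-TZVP//B3LYP-D3(BJ)/def2-SVP in the gas phase, in electronic energy, above the complex of the two partners. Is that place on the way early or late for the two forming bonds? Early or late is judged here by the bond orders: on average the two forming bonds have come 22% of their way at the transition state (early under 40%, late over 60%), which makes it early; the place on the way, in per cent of the stretch, is a second measure. Along the path the bonds change in one stage.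

And past the transition state, what do N9 with C5 and N3 with C1 show? Once 50% of the stretch of the path in which the bonds change lies behind, the electronic energy at B3LYP-D3(BJ)/def2-SVP in the gas phase has come to 15.1 kcal/mol above the complex of the two partners; N9-C5 measures 2.02 Å (bond order 0.44), N3-C1 measures 1.98 Å (0.49). The path goes on beyond the point at 50% of that stretch: the energy there is still 77.9 kcal/mol above the minimum at the product end of the path. Overall the step comes with a -62.8 kcal/mol reaction energy at B3LYP-D3(BJ)/def2-SVP in the gas phase, in electronic energy, between the minima at the two ends of the path.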